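Look at the two molecules before you think of any energy. The first is `CC(=O)/[CH:8]=[N+:4](/C)[O-:6]`. Here C8 carries one hydrogen and an acetyl group, N4 carries a methyl group and a formal positive charge, and O6 carries the formal negative charge. The other molecule is `C[C:7]([N+](=O)[O-])=[CH2:9]`. What sits on its double bond? C7 holds a methyl group and a nitro group, while C9 is a plain methylene end.

Now compare this with the product, `CC(=O)[C@@H:8]1[N:4](C)[O:6][C@@:7](C)([N+](=O)[O-])[CH2:9]1`. Which atoms have become neighbours? C8-C9 forms and O6-C7 forms, and as drawn that gives a ring of five atoms in the product. The double bond C8-N4 drops to a single bond, and C9-C7 drops to a single bond as well. The acetyl group stays on C8, and the methyl and nitro groups stay on C7, which is now also bonded to O6.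

At the saddle point the reacting atoms form a ring of five atoms, and its shape is endo, with the acetyl carbonyl group s-trans to the reacting double bond C8-N4. That saddle point and the minima on both sides of it were optimised at B3LYP-D3(BJ)/def2-SVP in the gas phase. Every other level you will meet below is a single point on those geometries.

What is open, then? How high is the barrier at the geometry's own level, and by how much does the number differ at each of the other levels? You need a convention before any energy is named: barriers are counted from the separated molecules; unless something else is named they are given in electronic energy, in the gas phase, at B3LYP-D3(BJ)/def2-SVP.

Take the shifts before the barriers. What does the dispersion term contribute? In the calculation, at B3LYP-D3(BJ)/def2-SVP, in electronic energy, the D3(BJ) dispersion term lowers the barrier, counted from the separated molecules, by 9.4 kcal/mol. Next comes the same functional name with another basis set and with that term left out: in electronic energy in the gas phase, the change from B3LYP-D3(BJ)/def2-SVP to B3LYP/6-31G(d)//B3LYP-D3(BJ)/def2-SVP raises the barrier, counted from the separated molecules, by 9.8 kcal/mol. And the remaining level, with a different name altogether? There, in electronic energy in the gas phase, the change from B3LYP-D3(BJ)/def2-SVP to ωB97X-D/def2-SVP//B3LYP-D3(BJ)/def2-SVP raises the barrier, counted from the separated molecules, by 1.7 kcal/mol.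

Now the barriers themselves, side by side. As computed, the barrier in electronic energy above the separated molecules in the gas phase, always with the saddle point and the minima on both sides as optimised at B3LYP-D3(BJ)/def2-SVP, comes to 3.0 kcal/mol at B3LYP-D3(BJ)/def2-SVP, 12.8 kcal/mol at B3LYP/6-31G(d), 12.4 kcal/mol at B3LYP/def2-SVP and 4.7 kcal/mol at ωB97X-D/def2-SVP.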